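What happens to the bonds in `C[C:4](c1ccc([N+](=O)[O-])cc1)=[CH2:5].FC(F)(F)[C:10](=[O:6])[O:1][OH:9]>>C[C@:4]1(c2ccc([N+](=O)[O-])cc2)[CH2:5][O:9]1.FC(F)(F)[C:10]([OH:6])=[O:1]`, and how high is the barrier?

Let us meet the two molecules through their frontier orbitals: partner A is `[CH2:5]=[C:4](C)c1ccc([N+](=O)[O-])cc1`, which bears C4 and C5, and partner B is `[O:6]=[C:10]([O:1][OH:9])C(F)(F)F`, which bears O1, H9, O6, O9 and C10. Partner A has the HOMO of partner A at -6.9 eV at B3LYP-D3(BJ)/def2-SVP, with the LUMO of partner A at -2.6 eV at B3LYP-D3(BJ)/def2-SVP. Partner B has the HOMO of partner B at -8.7 eV at B3LYP-D3(BJ)/def2-SVP, with the LUMO of partner B at -1.7 eV at B3LYP-D3(BJ)/def2-SVP. Which filled orbital lies closer to an empty one across the pair? The gap from the HOMO of partner A to the LUMO of partner B at B3LYP-D3(BJ)/def2-SVP, 5.3 eV, is smaller than the gap from the HOMO of partner B to the LUMO of partner A at B3LYP-D3(BJ)/def2-SVP, 6.1 eV.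

As drawn, from left to right, this step is an epoxidation of an alkene by a peracid (the Prilezhaev reaction).

Now read the drawing. C4 carries a methyl group and the para-nitrophenyl ring, and C5 is a methylene end. In partner B, O9 is bonded to O1 and H9, while C10 carries the trifluoromethyl group and a double bond to O6. Three bonds form: C5-O9, C4-O9 and H9-O6. Two break: O9-H9 and O9-O1. Meanwhile C5-C4 drops to a single bond, O1-C10 rises to a double bond and C10-O6 drops to a single bond. The product `C[C@]1(c2ccc([N+](=O)[O-])cc2)CO1` holds a three-membered ring.

So several questions are open. How long are these bonds at the saddle point, which of them has moved, and does O9 reach both carbons evenly? The optimised structure shows 2.02 Å for C5-O9 and 2.32 Å for C4-O9 and 1.75 Å for H9-O6 and 1.00 Å for O9-H9 and 1.79 Å for O9-O1 at the transition state.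

By bond order is meant the Wiberg bond order in the IAO basis, by charge the IAO charge, at B3LYP-D3(BJ)/def2-SVP. Turn to the heavy atoms: O9-O1 has made 44% of its change in bond order at the transition state, and C5-O9 has made 36% of its change in bond order. For the second carbon, C4-O9 has made 19% of its change in bond order. Along the path C5-O9 changes before C4-O9. And the hydrogen? O9-H9 has made 6% of its change in bond order at the transition state, and H9-O6 has made 9% of its change in bond order. Where does the saddle point lie between the two ends? The saddle point is early, and the path has a single stage.

Which partner gives electrons? Partner A has given up 0.32 e of charge at the transition state.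

Now the height. Energies are given in electronic energy with zero-point energy at ωB97M-V/def2-TZVP//B3LYP-D3(BJ)/def2-SVP in the gas phase, unless something else is named, and a barrier is counted from the separated molecules. The climb comes out as a barrier of 17.4 kcal/mol in electronic energy with zero-point energy above the separated molecules at ωB97M-V/def2-TZVP//B3LYP-D3(BJ)/def2-SVP in the gas phase. What does it cost to bend each partner into shape? The 1.4 kcal/mol of electronic energy to distort partner A, the 22.2 kcal/mol of electronic energy to distort partner B and the electronic interaction energy of -17.0 kcal/mol between them add up to the barrier of 6.6 kcal/mol in electronic energy above the separated molecules at B3LYP-D3(BJ)/def2-SVP in the gas phase.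

And where does the step end? Its end point lies at a reaction energy of -52.8 kcal/mol in electronic energy with zero-point energy between the separate, relaxed molecules of the two sides at ωB97M-V/def2-TZVP//B3LYP-D3(BJ)/def2-SVP in the gas phase.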